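How high is the barrier for this step? We turn to the board and draw it. `[Ni:6](<-[P:4](C(C)(C)C)(C(C)(C)C)c1ccccc1-c1ccccc1)([CH2:2][CH2:1]c1c([nH]c(n(c1)C1CCCC1)=O)=O)[Br:3]>>[NiH:6]<-1([Br:3])(<-[P:4](C(C)(C)C)(c2ccccc2-c2ccccc2)C(C)(C)C)<-[CH:1](=[CH2:2]1)c1c([nH]c(n(c1)C1CCCC1)=O)=O`. In kind, the step is a beta-hydride elimination at nickel. We read nickel bonded to C2, and C1 carrying a uracil ring whose ring nitrogen bears a cyclopentyl group. At the start Ni6 carries a biphenylyl di-tert-butylphosphine and bromide. A neural network potential named OrbMol v2 produced coordinates and energies. The drawing leaves it out, but at the start H1 and C1 are already held by Ni6, an agostic contact. As the drawing has it, Ni6-H1 forms, and C1-H1 breaks; C1 joins Ni6 as part of the bound alkene.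

The forecaster had the structures, the type of step, the method and a remark on the start, and no number. The forecaster began from the contact already in place: with the carbon-hydrogen bond filling the open site and already weakened, little reorganisation remained, and a small barrier seemed likely, well under that of an open alkyl lacking such help. The phosphine, with its tert-butyl groups and biaryl arm, was taken to keep the metal short of ligands and leave room for the incoming hydrogen, while any arene contact was judged to change little along the step. Bromide, a weak donor, was thought to keep Ni6 hungry for electrons and help it pull the hydrogen off C1. The alkyl carbon opposite the phosphine was seen as a pressure relieved once that carbon became part of an alkene. The forecaster credited the electron-poor uracil ring with stabilising the new alkene and improving back-donation from nickel, at some cost in crowding. It reasoned that breaking a carbon-hydrogen and a nickel-carbon bond was only partly repaid by the new nickel-hydrogen bond and the bound alkene, which pointed to a slightly uphill step. The saddle point was pictured as fairly late, with H1 almost fully on the metal and Ni6-H1 only slightly longer than in the finished hydride.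

Now we turn to the calculated step. OrbMol v2 was fitted to ωB97M-V/def2-TZVPD; a small network taught at that level on like steps corrected its electronic energies. The complex was taken as a singlet throughout. The measure is gas-phase electronic energy, from the starting minimum, unless said otherwise. We find a climb of 4.9 kcal/mol in electronic energy to the saddle point. The barrier comes from one initial conformer. The guess of 6.0 kcal/mol for the barrier in electronic energy turned out 1.1 kcal/mol too high. The end lies 3.7 kcal/mol above the start in electronic energy, and on end minus start in electronic energy the forecaster offered 3.0 kcal/mol, which is 0.7 kcal/mol too low. On the board we also write a barrier of 4.4 kcal/mol in free energy (298 K, one atmosphere, Grimme's treatment of low modes). The correction enters the electronic energy only, and the thermal terms are the potential's own. In free energy at 298 K the end lies at 3.3 kcal/mol against the start. Zero-point energy is left out of the electronic energies, while a hydrogen moves in this step. Counting zero-point energy, less than one kcal/mol is left of the reverse barrier. One barrier of the step, forward or back, lies near the error of the method.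

Next we follow the atoms, starting at the metal. C1-H1 is 1.18 Å before the step, and before the step Ni6-C1 comes to 2.16 Å. Ni6-C2 is 1.88 Å before the step and 2.03 Å at the saddle, and C2-C1 is 1.48 Å before the step, 1.39 Å at the saddle and 1.35 Å after the step. Ni6-P4 runs from 2.32 Å through 2.22 Å in the transition state to 2.16 Å, and Ni6-Br3 runs from 2.32 Å through 2.37 Å at the transition state to 2.39 Å. At the start C2 stands across Ni6 from P4, at the end the former H1 from Br3, and no rearranged form was calculated. The last line on the board follows H1 itself. Ni6-H1 is 1.67 Å before the step, 1.44 Å at the saddle and 1.44 Å after the step. The forecast of 1.50 Å for Ni6-H1 at the saddle was 0.06 Å too long. No length is given for C1-H1 at the saddle, where the method is less certain.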